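The question is which bonds are new on the product side of `CS[C:9](=[S:3])[O:5][c:6]1ccccc1Cl>>CS[C:9]([S:3][c:6]1ccccc1Cl)=[O:5]`, which are gone, and between which labelled atoms.

On the left, C9 carries three groups: S3 by a double bond, a methylthio group by a single bond, and O5 by a single bond. O5 links C9 to C6, a carbon of a benzene ring. One ring neighbour of C6 bears a chlorine atom and the other bears a hydrogen atom.

As drawn, from left to right, this step is a 1,3 shift of an aryl group from oxygen to sulfur in O-aryl thiono compounds.

The reactant `CS[C:9](=[S:3])[O:5][c:6]1ccccc1Cl` is a dithiocarbonate ester of a chlorophenol, and S3 is bound to C9 alone. The product `CS[C:9](=[O:5])[S:3][c:6]1ccccc1Cl` is a carbonyl compound, a thiocarbonate whose C9 bears O5 as the carbonyl oxygen along with two sulfur atoms, S3 and the sulfur of the methylthio group. O5 is bound to C9 alone on this side, and S3 now links C9 to the chlorophenyl ring. The new bond is C6-S3, and the bond that is gone is C6-O5: C6 passes from O5 to S3. O5-C9 rises to a double bond. C9-S3 drops to a single bond.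

A reaction energy is the difference between the reactant and the product, each at its lowest located minimum; the geometries come from B3LYP-D3(BJ)/def2-SVP and stay the same at both levels; the comparison is of electronic energies in the gas phase. This step's reaction energy reads -12.9 kcal/mol at B3LYP-D3(BJ)/def2-SVP and -15.5 kcal/mol at B3LYP-D3(BJ)/def2-TZVP; that is a shift of -2.6 kcal/mol. Among the 253 steps counted for this class, the same change of level shifts the reaction energy by -2.4 kcal/mol in the median, by -2.9 kcal/mol to -2.2 kcal/mol in eight of ten; this step, one of those counted, lies inside that span. With a further step of this class in hand, the class's rule gives that step's reaction energy at B3LYP-D3(BJ)/def2-TZVP as the one at B3LYP-D3(BJ)/def2-SVP less 2.4 kcal/mol, give or take 0.5 kcal/mol, that span's farthest reach from its median; the margin tells how well the one level can stand in for the other in this class, not how accurate either is. Worked on this step, -12.9 kcal/mol less 2.4 kcal/mol makes -15.3 kcal/mol; the calculation at B3LYP-D3(BJ)/def2-TZVP has -15.5 kcal/mol; the difference, 0.2 kcal/mol, is inside the margin; if the 2.4 kcal/mol is left out, the gap comes to 2.6 kcal/mol.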